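Which bonds have to be made and broken in `O=[S@@:7]1[CH2:3][C:4](C(F)F)=[CH:2][CH2:1][O:5]1>>O=[S:7]=[O:5].FC(F)[C:4](=[CH2:3])[CH:2]=[CH2:1]`, and what stands on each side of the arrow? As drawn, from left to right, this step is a retro-hetero-Diels-Alder loss of sulfur dioxide from a sultine to a diene. C3-S7 and C1-O5 are the two bonds that break. No pair of atoms that stands apart on the left is joined on the right. Among bonds already present, C3-C4 rises to a double bond, C2-C1 rises to a double bond and O5-S7 rises to a double bond, while C4-C2 drops to a single bond. The left side holds one molecule, a six-membered ring that runs from S7 through C3, C4, C2, C1 and O5 back to S7. S7 bears a further oxygen by a double bond and is a stereocentre as drawn, a feature gone in the sulfur dioxide on the right. The right side holds two molecules: sulfur dioxide, which is S7 with its two oxygens, O5 among them, and the diene, an open chain of C3, C4, C2 and C1. C3 and C1 are methylene carbons on both sides, and they are the two ends of the diene. C2 carries one hydrogen. C4 carries the difluoromethyl group. Both levels are run on one set of geometries, from B3LYP-D3(BJ)/def2-SVP; the energies are electronic, in the gas phase; by reaction energy is meant the difference between the separate, relaxed molecules of the two sides. At B3LYP-D3(BJ)/def2-SVP this step's reaction energy is 17.0 kcal/mol; at ωB97M-V/def2-TZVP it is 11.4 kcal/mol; the shift is -5.6 kcal/mol. For this class (326 counted steps), the median shift is -5.8 kcal/mol and eight of ten fall between -6.9 kcal/mol and -4.1 kcal/mol; this step is among those counted and lies inside that span. For a further step in this class, the reaction energy at ωB97M-V/def2-TZVP is estimated as the one at B3LYP-D3(BJ)/def2-SVP less 5.8 kcal/mol, usually to within 1.7 kcal/mol, as far as that span reaches from the median; that margin is on the change of level alone. For this step the rule yields 17.0 kcal/mol less 5.8 kcal/mol, that is 11.2 kcal/mol, where ωB97M-V/def2-TZVP gives 11.4 kcal/mol, a gap of 0.2 kcal/mol, inside the margin.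

How often such an estimate holds was counted on some computed cases of the class; for further cases it may hold less often.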